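Let us start with what the forecaster could see, and what it could not. It had the structures, the list of bonds that change, the level and the medium. It had no number from the calculation, neither an energy nor a length. So put yourself in its place and look at the reaction as drawn: `O[N:3]([OH:4])[CH2:5][NH2:2]>>O[N:3]([NH2:2])[CH2:5][OH:4]`.

What can you read off this? On the left, C5 carries the amino group through N2, while N3 carries two hydroxyl groups, one of them through O4, and N3 is bonded to C5. On the right, the amino group sits on N3 and O4 sits on C5. Which bonds are involved? C5-N2 breaks and N3-O4 breaks, while N3-N2 forms and C5-O4 forms. The amino group and a hydroxyl group therefore trade places between C5 and N3, and the second hydroxyl on N3 stays where it is.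

What would you make of that from the structures alone? The forecaster pictured a single exchange through a ring of four atoms, N3, C5, N2 and O4, with two bonds partly broken and two partly formed. The forecaster reasoned that nothing in the structure would offer a lone pair or a pi system to stabilise such a ring, but it was mistaken about the lone pairs, which both nitrogens and both oxygens carry. It judged the exchange to be orbitally unfavourable for a simple synchronous path. The forecaster argued that the weak nitrogen-oxygen bond would help and that the new carbon-oxygen bond would be strong. It reasoned that the new nitrogen-nitrogen bond would be weak and the carbon-nitrogen bond fairly strong, so the step should be close to thermoneutral. The forecaster concluded with one figure for the barrier.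

And the geometry? The forecaster assumed that such an exchange would stretch each changing bond beyond its equilibrium length by a like amount. It guessed one length for N3-N2 and one for N3-O4. The forecaster reasoned that a near thermoneutral step with synchronous bond changes should put the transition state near the middle of the path.

Now open the calculation, and take the energy to begin with. Barriers are counted from the minimum at the reactant end of the path; unless something else is named they are given in electronic energy, in the gas phase, at ωB97M-V/def2-TZVP//B3LYP-D3(BJ)/def2-SVP. How high does the saddle point stand? On the geometries optimised at B3LYP-D3(BJ)/def2-SVP, the saddle point's and those of the minima on both sides, the barrier in electronic energy above the minimum at the reactant end of the path in the gas phase comes to 83.3 kcal/mol at B3LYP-D3(BJ)/def2-SVP, 91.9 kcal/mol at M06-2X/def2-TZVP and 88.3 kcal/mol at ωB97M-V/def2-TZVP. The blind forecast of 62.0 kcal/mol for the barrier in electronic energy above the minimum at the reactant end of the path at ωB97M-V/def2-TZVP//B3LYP-D3(BJ)/def2-SVP in the gas phase was 26.3 kcal/mol too low.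

Turn next to the geometry of the optimised saddle point. Look at N3-N2 measuring 1.38 Å at the product end of the path, then at N3-N2 measuring 2.07 Å at the transition state. The forecast of 1.95 Å for N3-N2 was 0.12 Å too short, which counts as a hit. What about the oxygen on N3? You start from N3-O4 measuring 1.40 Å at the reactant end of the path and arrive at N3-O4 measuring 2.12 Å at the transition state. The forecast of 1.75 Å for N3-O4 was 0.37 Å too short.

Now go over to the carbon. There you can set C5-N2 measuring 1.43 Å at the reactant end of the path beside C5-N2 measuring 1.83 Å at the transition state. For the oxygen on its way to C5, the calculation has C5-O4 measuring 1.89 Å, and then C5-O4 measuring 1.38 Å at the product end of the path. The stretching is less even than the forecaster assumed, with N3-O4 lengthened more than C5-N2.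

Lengths are one gauge, and you have a second one. By bond order is meant the Wiberg bond order in the IAO basis, by charge the IAO charge, at B3LYP-D3(BJ)/def2-SVP. On the forming side, the saddle point has a bond order of 0.43 for N3-N2 at the transition state and a bond order of 0.38 for C5-O4. On the breaking side, it has a bond order of 0.48 for C5-N2 and a bond order of 0.30 for N3-O4.

What does that come to as progress? N3-N2 stands at 36% of its change in bond order, and C5-O4 stands at 35% of its change in bond order. C5-N2 stands at 56% of its change in bond order, and N3-O4 stands at 74% of its change in bond order. The four forming and breaking bonds have made 50% of their change in bond order on average, and the calculation also has a synchronicity of 0.81 at the transition state. Along the path the bonds change in one stage.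

So what does the saddle point look like, taken as a whole? The blind forecast that the transition state would be central holds: this is a central transition state.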